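I start with the groups on the reacting atoms, in this step: `FC(F)(F)/[CH:6]=[CH:5]/[CH:1]=[CH2:8].C[C:4](C(=O)C(F)(F)F)=[CH2:2]>>C[C@:4]1(C(=O)C(F)(F)F)[CH2:8][CH:1]=[CH:5][C@H:6](C(F)(F)F)[CH2:2]1`. C6 carries a trifluoromethyl group. The other diene end, C8, is a bare methylene. C4 carries a methyl group and a trifluoroacetyl group. C2 is a bare methylene too. So C8-C4 forms, and C6-C2 forms. C8-C1, C5-C6 and C4-C2 each drop to a single bond. C1-C5 rises to a double bond. I count the product ring: six carbons.

As drawn, from left to right, this step is a Diels-Alder reaction.

How hard should this be? The forecaster reasoned that the trifluoromethyl group on C6 would drain electron density from the diene. It thought that the trifluoroacetyl group would already leave the alkene electron-poor. Both partners would then pull density the same way. That mismatch should raise the barrier above that of a plain diene with a plain alkene. The methyl and trifluoroacetyl groups on C4 should also impede C8 on its approach. And the overall energy? Two sigma bonds gained for two pi bonds should make the step strongly downhill. The forecaster judged that the new quaternary carbon and the two fluorinated groups would temper this somewhat. The lost conjugation between carbonyl and alkene should temper it as well.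

Time for numbers. What follows is electronic energy at ωB97M-V/def2-TZVP on geometries from B3LYP-D3(BJ)/def2-SVP in the gas phase, with each barrier counted from the separated molecules, wherever nothing else is named. The transition state computed for this step is the exo one. The climb comes out as a 17.8 kcal/mol barrier in electronic energy above the separated molecules at ωB97M-V/def2-TZVP//B3LYP-D3(BJ)/def2-SVP in the gas phase. The blind forecast of 27.0 kcal/mol for the barrier in electronic energy above the separated molecules at ωB97M-V/def2-TZVP//B3LYP-D3(BJ)/def2-SVP in the gas phase turned out 9.2 kcal/mol too high.

Where else can I start the count? The two partners also form a complex at the reactant end of the path. I take that minimum next. The same saddle point carries an 18.8 kcal/mol barrier in electronic energy above the complex of the two partners at ωB97M-V/def2-TZVP//B3LYP-D3(BJ)/def2-SVP in the gas phase. I also want the gap between the two zeros on the level that made the geometries. Counted from the complex of the two partners the barrier in electronic energy at B3LYP-D3(BJ)/def2-SVP in the gas phase is 4.4 kcal/mol higher than counted from the separated molecules. The depth of the complex is no sharp number here: in a double-zeta basis close partners borrow each other's basis functions, and that lowers both the complex and the transition state by a few kcal/mol against the separated molecules.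

Now I hold the structures fixed and change one thing, the level. Level after level on the same structures (the saddle point and the minima on both sides, from B3LYP-D3(BJ)/def2-SVP), the barrier in electronic energy above the separated molecules in the gas phase reads 9.5 kcal/mol at B3LYP-D3(BJ)/def2-SVP, 20.4 kcal/mol at B3LYP/6-31G(d), 15.4 kcal/mol at B3LYP-D3(BJ)/def2-TZVP, 12.2 kcal/mol at M06-2X/6-31G(d) and 17.8 kcal/mol at ωB97M-V/def2-TZVP. I take the three shifts one at a time. First, from B3LYP-D3(BJ)/def2-SVP to B3LYP/6-31G(d)//B3LYP-D3(BJ)/def2-SVP the barrier, counted from the separated molecules, rises by 10.9 kcal/mol; both barriers are in electronic energy in the gas phase. Then, from B3LYP-D3(BJ)/def2-SVP to B3LYP-D3(BJ)/def2-TZVP//B3LYP-D3(BJ)/def2-SVP the barrier, counted from the separated molecules, rises by 5.9 kcal/mol; both barriers are in electronic energy in the gas phase. Last, from B3LYP-D3(BJ)/def2-SVP to M06-2X/6-31G(d)//B3LYP-D3(BJ)/def2-SVP the barrier, counted from the separated molecules, rises by 2.7 kcal/mol; both barriers are in electronic energy in the gas phase.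

I follow the step to its end. I get a -43.6 kcal/mol reaction energy in electronic energy between the minima at the two ends of the path at ωB97M-V/def2-TZVP//B3LYP-D3(BJ)/def2-SVP in the gas phase. The calculation also holds a -39.2 kcal/mol reaction energy in electronic energy between the minima at the two ends of the path at B3LYP-D3(BJ)/def2-SVP in the gas phase. Then comes a -44.6 kcal/mol reaction energy in electronic energy between the separate, relaxed molecules of the two sides at ωB97M-V/def2-TZVP//B3LYP-D3(BJ)/def2-SVP in the gas phase. The blind forecast of -37.0 kcal/mol for the reaction energy in electronic energy between the separate, relaxed molecules of the two sides at ωB97M-V/def2-TZVP//B3LYP-D3(BJ)/def2-SVP in the gas phase turned out 7.6 kcal/mol too high.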